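`CC(C)/[CH:4]=[S+:1]/[O-:7].C/[CH:8]=[CH:9]\C(F)(F)F>>CC(C)[C@H:4]1[S:1][O:7][C@@H:8](C)[C@H:9]1C(F)(F)F`

`CC(C)/[CH:4]=[S+:1]/[O-:7].C/[CH:8]=[CH:9]\c1ccco1>>CC(C)[C@H:4]1[S:1][O:7][C@@H:8](C)[C@H:9]1c1ccco1`

Read from left to right, both reactions drawn here are of one class: each is a 1,3-dipolar cycloaddition of a sulfine (a thiocarbonyl oxide) to an alkene. The single change between the two structures is the group on C9 of the alkene: the trifluoromethyl member carries a trifluoromethyl group on that carbon, and the 2-furyl member carries a 2-furyl group, a ring of five atoms with one oxygen, attached through the ring carbon next to that oxygen. The rest of the alkene is the same in both, with C9 double-bonded to C8 and a methyl group on C8. The sulfine is also the same molecule in both reactions: C4 bears an isopropyl group and one hydrogen and is double-bonded to S1, which carries the formal positive charge, and S1 is singly bonded to O7, which carries the formal negative charge. Two bonds form in each reaction, C4-C9 and O7-C8. As drawn, no bond breaks; C4-S1 and C9-C8 each drop to a single bond. The changed group therefore sits directly on an atom that gains a bond, C9. Each product is a saturated ring of five atoms. Its ring runs S1, O7, C8, C9, C4 and back to S1, with the isopropyl group on C4, the methyl group on C8 and the trifluoromethyl or 2-furyl group on C9. A barrier means, for both members, the height above the separated molecules; two barriers that lie 1.0 kcal/mol or less apart count as too close to call; no structure is optimised anew in the solvent model: the geometries are the gas-phase ones; the numbers compared are electronic energies at B3LYP-D3(BJ)/def2-SVP. For the trifluoromethyl member the barrier in the gas phase is 4.7 kcal/mol, for the 2-furyl member it is 6.9 kcal/mol; between the two lies a gap of 2.2 kcal/mol, the trifluoromethyl member being the lower. The trifluoromethyl member's barrier stands at 8.0 kcal/mol and the 2-furyl member's at 9.8 kcal/mol in a conductor-like polarizable continuum model of acetonitrile; the gap is 1.8 kcal/mol, and the lower barrier is the trifluoromethyl member's. From the gas phase to the conductor-like model of acetonitrile the trifluoromethyl member's barrier moves by +3.3 kcal/mol and the 2-furyl member's by +2.9 kcal/mol; the gap, the 2-furyl member's barrier less the trifluoromethyl member's, goes from +2.2 kcal/mol to +1.8 kcal/mol: a move of 0.4 kcal/mol. Across 436 counted pairs of 356 reactions in this class, the median size of a barrier's move is 2.2 kcal/mol, that of a gap's move 0.7 kcal/mol; 1.1 kcal/mol or less is the move of eight gaps in ten; 297 of the pairs have a gap that is called in the gas phase: in the conductor-like model of acetonitrile the order is kept in 252 of these, turned round in none and too close to call in 45; this pair is one of those counted. Should a further pair of this class come up, the gap in the gas phase stands for the gap in the conductor-like model of acetonitrile, give or take 1.1 kcal/mol in eight cases of ten; a barrier by itself moves by 2.2 kcal/mol in the median, at least twice as far as a gap (0.7 kcal/mol); these numbers are on the change of medium alone, not on how true the continuum model is. For this pair the gap's move is 0.4 kcal/mol: within the 1.1 kcal/mol that covers eight cases of ten; the pair's order holds: the trifluoromethyl member has the lower barrier in the gas phase and in the conductor-like model of acetonitrile.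

How often such an estimate holds was counted on some computed cases of the class; for further cases it may hold less often.

The def2-SVP basis is too small for the bonds of oxidised sulfur. On the same geometries the more reliable ωB97M-V/def2-TZVP gives gas-phase barriers of 17.7 kcal/mol for the trifluoromethyl member and 18.2 kcal/mol for the 2-furyl member. By those values the two barriers are too close to rank. In acetonitrile, by the same solvent shifts as above, they become 21.0 kcal/mol for the trifluoromethyl member and 21.1 kcal/mol for the 2-furyl member, so there the two barriers are too close to rank.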